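Which groups sit on the reacting atoms? The structures answer that as drawn: `CC(=O)N(C)c1ccc[c:9]([N+:2]#[C-:5])c1>>CC(=O)N(C)c1ccc[c:9]([C:5]#[N:2])c1`. On the left, the ring carbon C9 carries N2, and N2 is triply bonded to the terminal carbon C5. N2 bears the formal positive charge and C5 the formal negative one. Both ring neighbours of C9 carry hydrogen. One ring carbon further along stands the amide nitrogen, which bears a methyl group and an acetyl group. On the right, C9 carries C5, C5 is triply bonded to N2, and the formal charges are gone.

Which bonds must change? C9-C5 forms and C9-N2 breaks, while the amide side of the molecule is drawn alike on both sides. The step drawn here, read from left to right, is a rearrangement of an isocyanide to a nitrile.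

Where does the calculation stand? The saddle point and the minima on both sides were optimised at B3LYP-D3(BJ)/def2-SVP in the gas phase. Two questions are open: how high is the barrier, and how many kcal/mol separate its values at the levels available? Throughout, the level is B3LYP-D3(BJ)/def2-SVP in the gas phase and the energies are given in electronic energy, unless something else is named; a barrier is counted from the reactant at its lowest located minimum.

How high is the barrier where the structures were optimised? The calculation finds a barrier in electronic energy above the reactant at its lowest located minimum at B3LYP-D3(BJ)/def2-SVP in the gas phase that comes to 42.9 kcal/mol. The two sides of the step stand at a reaction energy in electronic energy between the separate, relaxed molecules of the two sides at B3LYP-D3(BJ)/def2-SVP in the gas phase that comes to -19.2 kcal/mol.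

What does B3LYP-D3(BJ)/6-31G(d) give, as a single point on those same structures? The saddle point comes out with a barrier in electronic energy above the reactant at its lowest located minimum at B3LYP-D3(BJ)/6-31G(d)//B3LYP-D3(BJ)/def2-SVP in the gas phase that comes to 40.0 kcal/mol. Against the level of the optimisation, the shift is plain: set against B3LYP-D3(BJ)/def2-SVP, B3LYP-D3(BJ)/6-31G(d)//B3LYP-D3(BJ)/def2-SVP lowers the barrier, counted from the reactant at its lowest located minimum, by 3.0 kcal/mol, both in electronic energy in the gas phase. For the two sides, these single points give a reaction energy in electronic energy between the separate, relaxed molecules of the two sides at B3LYP-D3(BJ)/6-31G(d)//B3LYP-D3(BJ)/def2-SVP in the gas phase that comes to -21.2 kcal/mol.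

And B3LYP-D3(BJ)/def2-TZVP, again as a single point on the same structures? Here the saddle point has a barrier in electronic energy above the reactant at its lowest located minimum at B3LYP-D3(BJ)/def2-TZVP//B3LYP-D3(BJ)/def2-SVP in the gas phase that comes to 40.4 kcal/mol. Set against B3LYP-D3(BJ)/def2-SVP, B3LYP-D3(BJ)/def2-TZVP//B3LYP-D3(BJ)/def2-SVP lowers the barrier, counted from the reactant at its lowest located minimum, by 2.5 kcal/mol, both in electronic energy in the gas phase. The two sides of the step stand at a reaction energy in electronic energy between the separate, relaxed molecules of the two sides at B3LYP-D3(BJ)/def2-TZVP//B3LYP-D3(BJ)/def2-SVP in the gas phase that comes to -20.8 kcal/mol.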